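Notes to self on one step: `O=[C:8]=[C:5](Cl)Cl.FC(F)C[C:2]#[CH:7]>>O=[C:8]1[C:5](Cl)(Cl)[CH:7]=[C:2]1CC(F)F`. Two bonds have to form, C5-C7 and C8-C2. C5-C8 drops to a single bond and C2-C7 drops to a double bond. Nothing else in the drawing changes its connections, and the carbon-oxygen double bond stays in the product. As drawn, from left to right, this step is a [2+2] cycloaddition of a ketene with an alkyne to a cyclobutenone. Partner A is `O=[C:8]=[C:5](Cl)Cl`, which bears C5 and C8, and partner B is `[CH:7]#[C:2]CC(F)F`, which bears C2 and C7.

Around the reacting atoms, C5 carries two chlorines, C8 carries the oxygen, C2 carries the difluoroethyl chain and C7 carries one hydrogen. The product, `O=[C:8]1[C:2](CC(F)F)=[CH:7][C:5]1(Cl)Cl`, is a four-membered ring. Reading off the product, C8 is bonded to C2 and C5 to C7, so the ketone carbon stands next to the carbon with the chain, and the dichloro carbon stands next to the carbon with the hydrogen.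

Open questions. Do the two new bonds grow at one pace, or does one run ahead of the other? Which partner hands electrons to which? Where between reactant and product does the saddle point lie? How high is the climb, and where does the step end?

Start with geometry: the optimised structure has 2.76 Å for C5-C7 and 1.73 Å for C8-C2 at the transition state. The product end of the path has a C5-C7 distance of 1.51 Å at the product end of the path and a C8-C2 distance of 1.50 Å. Charges are IAO charges and bond orders are Wiberg bond orders in the IAO basis, at B3LYP-D3(BJ)/def2-SVP. The new bonds come out as C5-C7 with a bond order of 0.15 at the transition state and C8-C2 with a bond order of 0.54. The two old multiple bonds stand at C5-C8 with a bond order of 1.40 and C2-C7 with a bond order of 2.29. At the transition state, C8-C2 is further along than C5-C7. The two forming bonds have made 34% of their change in bond order on average at the transition state, and the saddle point is early.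

Which way do the electrons go? The frontier orbitals come in here: the gap from the HOMO of partner A to the LUMO of partner B at B3LYP-D3(BJ)/def2-SVP, 7.2 eV, is larger than the gap from the HOMO of partner B to the LUMO of partner A at B3LYP-D3(BJ)/def2-SVP, 5.2 eV. In the calculation, partner B has given up 0.27 e of charge at the transition state. On the ketene carbon the path has 0.43 e on C8 at the reactant end of the path against 0.30 e on C8 at the transition state.

Now the height of the step. Unless something else is named, an energy here is an electronic energy at ωB97M-V/def2-TZVP on geometries from B3LYP-D3(BJ)/def2-SVP in the gas phase and a barrier is counted from the complex of the two partners. The step has a barrier that comes to 24.2 kcal/mol in electronic energy above the complex of the two partners at ωB97M-V/def2-TZVP//B3LYP-D3(BJ)/def2-SVP in the gas phase. It ends with a reaction energy that comes to -50.9 kcal/mol in electronic energy between the minima at the two ends of the path at ωB97M-V/def2-TZVP//B3LYP-D3(BJ)/def2-SVP in the gas phase.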